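The forecaster thought, on seeing the two structures, of a tert-butyl carbon handed from oxygen to nitrogen within one molecule. Let us put both on the board. The reactant is `[H]/[N:6]=[C:8](\N)[O:4][C:9](C)(C)C`, and the product is `C[C:9](C)(C)[NH:6][C:8](N)=[O:4]`. In the reactant C9 carries three methyl groups and is bonded to O4, and O4 is bonded to C8. C8 also holds an amino group and a double bond to N6. In the product C9 is bonded to N6, and the double bond at C8 goes to O4. So C9-O4 breaks and C9-N6 forms. N6-C8 drops to a single bond, and C8-O4 rises to a double bond. The four reacting atoms C9, O4, C8 and N6 make a ring of four at the transition state.

Now the reasoning from the structures alone. The forecaster reasoned that a four-centred alkyl shift should be costly, since the migrating carbon would have to be partly bonded to two heteroatoms at once. It thought that the three methyl groups would let that carbon carry positive charge, and that the rest of the molecule would share the negative charge between oxygen and nitrogen. The forecaster argued that the amino group would steady that fragment further. Without a solvent to support the separated charge, it expected the barrier to stay high all the same. For the geometry, the forecaster expected both partial bonds to be long, with the forming bond to nitrogen somewhat longer than the breaking bond to oxygen. On the position, the forecaster reasoned that the four-centred character and the near-symmetry of the two partial bonds would place the transition state in the middle, so it guessed central.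

We turn to the calculation, geometry before energy. The saddle point has C9-O4 at 2.35 Å and C9-N6 at 2.50 Å at the transition state. Before we read any electron count, a word on the method: the charges are IAO charges and the bond orders are of Wiberg's kind, in the IAO basis, at B3LYP-D3(BJ)/def2-SVP on the data set's geometries. For the two bonds at the migrating carbon the calculation gives a bond order of 0.26 for C9-O4 at the transition state and a bond order of 0.22 for C9-N6. For the two bonds at C8 it gives a bond order of 1.49 for N6-C8 and a bond order of 1.34 for C8-O4. The charges it gives are C9 with a charge of 0.32 e, N6 with a charge of -0.63 e and O4 with a charge of -0.57 e. On how much each bond has changed: C9-O4 has made 71% of its change in bond order, and C9-N6 has made 23% of its change in bond order. Comparing the two in this one picture, at the transition state, C9-N6 is less advanced than C9-O4. As an average, the two forming and breaking bonds have made 47% of their change in bond order on average at the transition state.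

Now we need energies, and here is the convention: energies are given in electronic energy at B3LYP-D3/TZVP in the gas phase, unless something else is named, and a barrier is counted from the reactant as the data set optimised it on its own. The RGD1 data set reports no path followed from this saddle point at a DFT level; it assigned the saddle point to this reaction with a trained classifier; the energies, at B3LYP-D3/TZVP, are the set's own, and the bond orders and charges are ours, at B3LYP-D3(BJ)/def2-SVP on the set's geometries. The data set lists this step in the opposite direction: the side told here as the reactant is the one that it lists as the product, and the barrier told here is counted from the data set's own energies of the saddle point and of that side. For the climb the calculation gives a 49.0 kcal/mol barrier in electronic energy at B3LYP-D3/TZVP in the gas phase (above the reactant as the data set optimised it on its own). Between the two sides it gives a reaction energy in electronic energy at B3LYP-D3/TZVP in the gas phase (between the molecules of the two sides, each as the data set optimised it on its own) that comes to -19.6 kcal/mol. For the way back it gives a 68.5 kcal/mol reverse barrier in electronic energy at B3LYP-D3/TZVP in the gas phase (above the product as the data set optimised it on its own).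

That leaves us to go item by item. On the barrier: the blind forecast of 38.0 kcal/mol for the barrier in electronic energy at B3LYP-D3/TZVP in the gas phase (above the reactant as the data set optimised it on its own) came out 11.0 kcal/mol too low. On the breaking bond: the blind forecast of 2.05 Å for C9-O4 at the transition state came out 0.30 Å too short. On the forming bond: the forecast of 2.20 Å for C9-N6 came out 0.30 Å too short. On the position of the saddle point: the blind forecast that the transition state would be central holds: the transition state is central.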